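The reactant end of the path, before any bond has started to change, is the enol ester `C/C(=C/C(=O)C(F)(F)F)OC(=O)c1ccc(C#N)cc1`. The step as drawn is `C/[C:8](=[CH:3]/[C:2](C(F)(F)F)=[O:5])[O:9][C:7](=O)c1ccc(C#N)cc1>>C[C:8](/[CH:3]=[C:2](/C(F)(F)F)[O:5][C:7](=O)c1ccc(C#N)cc1)=[O:9]`. The step drawn here, read from left to right, is a 1,5-shift of an acyl group between the two oxygens of an enol ester of a 1,3-dicarbonyl compound.

In the reactant, five labelled atoms form an unbroken chain: O9, C8, C3, C2 and O5. C8 carries a methyl group, a single bond to O9 and a double bond to C3. C3 bears one hydrogen and is joined by a single bond to C2. C2 carries a trifluoromethyl group and a double bond to O5, which makes it the carbonyl carbon of a trifluoromethyl ketone. O9 is the ester oxygen and links C8 to C7. C7 is the carbonyl carbon of the acyl group; it holds a further oxygen by a double bond, and it is attached to a benzene ring with a cyano group in the para position. The two ends of the chain, O9 and O5, are therefore the two oxygens between which C7 can pass.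

Between the two ends of the path, one bond forms and one breaks: O5-C7 forms and O9-C7 breaks. Four further bonds of the chain change in the same step. C2-C3 rises to a double bond, and C8-O9 rises to a double bond. O5-C2 drops to a single bond, and C3-C8 drops to a single bond. The result is `C[C:8](=[O:9])/[CH:3]=[C:2](\[O:5][C:7](=O)c1ccc(C#N)cc1)C(F)(F)F`, again an enol ester. Its ester oxygen is now O5, on the carbon that carries the trifluoromethyl group, and its ketone is now the C8-O9 carbonyl, on the carbon that carries the methyl group. The methyl group stays on C8, the trifluoromethyl group stays on C2, the hydrogen stays on C3, and the cyano-substituted benzene ring stays on C7. The two ends thus differ in which of the two substituted carbons holds the ester oxygen and which holds the ketone oxygen.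

How far a bond has come means the share that it has made of its change in Wiberg bond order between the path's two ends; energies are electronic, at B3LYP-D3(BJ)/def2-SVP, in the gas phase, counted from the minimum at the reactant end of the path. This step's barrier is 15.7 kcal/mol and its reaction energy +0.2 kcal/mol. At the saddle point O5-C7 measures 1.77 Å (bond order 0.45) and O9-C7 measures 1.77 Å (bond order 0.45). On the mean the two forming and breaking bonds have come 50% of their way at the saddle point; the 73 steps of its class computed alike show a median of 50%, eight of ten between 49% and 51%: this step lies at that median. Of these steps the half with a reaction energy of +0.3 kcal/mol or under has its saddle points at a median of 50%, the other half at 51%: within a point of each other: in this class the two halves do not part; this step is of the half with the lower reaction energies. Three classes computed alike, in the order of their median reaction energies, each with that median and with the median of how far the bonds have come at its saddle points: a 1,3-dipolar cycloaddition of a diazo compound to an alkyne, 233 steps: -44.0 kcal/mol, 27%; a hetero-Diels-Alder reaction of a diene with a heterodienophile, 614 steps: -15.4 kcal/mol, 43%; this step's class, 73 steps: +0.3 kcal/mol, 50%. Eight of ten or more of the steps of this step's class keep within one point of its median; allow for as much on a next step of the class.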